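`CC#CC[C@@H]1[NH:8][CH2:7]1`

Which bonds change when H7 passes from C7 to N8 in this aziridine, and how high is the barrier?

N8-H7 has to form and C7-H7 has to break, in the step drawn as `CC#CC[C@@H]1[NH:8][CH2:7]1>>CC#CC[C@@H]1[NH2+:8][CH-:7]1`. A hydrogen-nitrogen bond forms and a carbon-hydrogen bond breaks: this step and the other members of its class, steps that start from one molecule, taken from two public data sets and computed anew, share this pattern of bonds. For the class it counts which bonds change and which of them share an atom, nothing else in the molecule; no member has more than 9 non-hydrogen atoms.

The reactant is an aziridine, a saturated three-membered ring of one nitrogen and two carbons. N8 is bonded to both ring carbons, carries one hydrogen and has a lone pair. C7 is a ring methylene carbon, bonded to N8 and to the other ring carbon, and it carries H7 and one further hydrogen. The other ring carbon is a stereocentre with one hydrogen and a side chain: a methylene group, then a carbon-carbon triple bond, then a terminal methyl group. N8 and C7 are bonded to each other, so H7 shifts between neighbouring ring atoms. The product is new at these two atoms: N8 now bears two hydrogens and a formal positive charge, and C7 bears one hydrogen and a formal negative charge.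

Counted from the minimum at the reactant end of the path: electronic energies, gas phase, geometries from B3LYP-D3(BJ)/def2-SVP throughout. At M06-2X/def2-TZVP this step's barrier is 78.2 kcal/mol, at ωB97M-V/def2-TZVP 75.4 kcal/mol: a move by -2.8 kcal/mol. Of its class 223 steps are computed alike: for them that move has a median of -1.2 kcal/mol, and eight of ten lie between -2.5 kcal/mol and 0.0 kcal/mol: this step lies under the lower end of that span. Here the allowance outweighs the class's median move, -1.2 kcal/mol; what carries over to a next step computed alike is the barrier at M06-2X/def2-TZVP plus the class's median, with an allowance of 1.3 kcal/mol, as an estimate of the barrier at ωB97M-V/def2-TZVP: in the class itself that held for eight of ten or more of the steps. This step's own barriers, 78.2 kcal/mol at M06-2X/def2-TZVP and 75.4 kcal/mol at ωB97M-V/def2-TZVP, differ by 2.8 kcal/mol; with the median added the sum reads 77.0 kcal/mol and misses by 1.6 kcal/mol: outside the allowance. This step is itself among the 223 steps counted.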